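The ring in which the bonds change is read off the drawn step, `CC[CH:4]=[N+:5]=[N-:8].CCO[C:3]#[CH:6]>>CCO[C:3]1=[CH:6][N:8]=[N:5][C@H:4]1CC`. At the saddle point the reacting atoms form a ring of five atoms: C4, N5 and N8 come from `CCC=[N+]=[N-]`, and C3 and C6 come from `C#COCC`.

The step drawn here, read from left to right, is a 1,3-dipolar cycloaddition of a diazo compound to an alkyne.

Two bonds form, C4-C3 and N8-C6, and they join the two ends of the chain C4, N5, N8 to the two carbon atoms of the triple bond. C3 carries the ethoxy group and C6 carries a hydrogen atom, while C4 carries the ethyl group and a hydrogen atom. In the reactant N5 bears a formal positive charge and N8 a formal negative charge; the product as drawn has no formal charges. C4-N5 drops to a single bond. C3-C6, drawn as a triple bond on the left, is drawn as a double bond on the right. The ethoxy group and the ethyl group end up on neighbouring atoms, C3 and C4.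

The saddle point and the minima on both sides were optimised at B3LYP-D3(BJ)/def2-SVP in gas phase, and each other level here is a single point on those geometries. How high is the saddle point above the two separated reactants? By how much does that figure shift from one level to the next? And what reaction energy belongs to each level? Unless something else is named, an energy here is an electronic energy at B3LYP-D3(BJ)/def2-SVP in the gas phase and a barrier is counted from the separated molecules.

The shifts come ahead of the barriers themselves. The opening question concerns the geometry's own level and its dispersion term: at B3LYP-D3(BJ)/def2-SVP, in electronic energy, the D3(BJ) dispersion term lowers the barrier, counted from the separated molecules, by 5.8 kcal/mol. Keeping the functional and exchanging the basis set leads to the next single point: from B3LYP-D3(BJ)/def2-SVP to B3LYP-D3(BJ)/6-31G(d)//B3LYP-D3(BJ)/def2-SVP the barrier, counted from the separated molecules, falls by 1.3 kcal/mol; both barriers are in electronic energy in the gas phase. The next level carries a new name in both of its parts, functional and basis set: from B3LYP-D3(BJ)/def2-SVP to M06-2X/def2-TZVP//B3LYP-D3(BJ)/def2-SVP the barrier, counted from the separated molecules, rises by 4.6 kcal/mol; both barriers are in electronic energy in the gas phase. Both parts of the name change again at the level after it: from B3LYP-D3(BJ)/def2-SVP to PBE0-D3(BJ)/def2-TZVP//B3LYP-D3(BJ)/def2-SVP the barrier, counted from the separated molecules, rises by 1.4 kcal/mol; both barriers are in electronic energy in the gas phase. A last single point closes the series: from B3LYP-D3(BJ)/def2-SVP to ωB97X-D/6-311+G(d,p)//B3LYP-D3(BJ)/def2-SVP the barrier, counted from the separated molecules, rises by 3.7 kcal/mol; both barriers are in electronic energy in the gas phase.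

The barriers themselves now stand in the same order of levels, with the geometry's own level at the head. On the geometries optimised at B3LYP-D3(BJ)/def2-SVP, the saddle point's and those of the minima on both sides, the barrier in electronic energy above the separated molecules in the gas phase comes to 9.3 kcal/mol at B3LYP-D3(BJ)/def2-SVP, 15.1 kcal/mol at B3LYP/def2-SVP, 8.0 kcal/mol at B3LYP-D3(BJ)/6-31G(d), 13.9 kcal/mol at M06-2X/def2-TZVP, 10.7 kcal/mol at PBE0-D3(BJ)/def2-TZVP and 13.0 kcal/mol at ωB97X-D/6-311+G(d,p).

Now the reaction energies, taken in that order of levels. At the geometry's own level the step comes with a -66.3 kcal/mol reaction energy at B3LYP-D3(BJ)/def2-SVP in the gas phase, in electronic energy, between the separate, relaxed molecules of the two sides. Next in the order stands a -59.8 kcal/mol reaction energy at B3LYP/def2-SVP//B3LYP-D3(BJ)/def2-SVP in the gas phase, in electronic energy, between the separate, relaxed molecules of the two sides. The exchange of basis set brings a -70.3 kcal/mol reaction energy at B3LYP-D3(BJ)/6-31G(d)//B3LYP-D3(BJ)/def2-SVP in the gas phase, in electronic energy, between the separate, relaxed molecules of the two sides. The following single point gives a -63.6 kcal/mol reaction energy at M06-2X/def2-TZVP//B3LYP-D3(BJ)/def2-SVP in the gas phase, in electronic energy, between the separate, relaxed molecules of the two sides. The series continues with a -71.2 kcal/mol reaction energy at PBE0-D3(BJ)/def2-TZVP//B3LYP-D3(BJ)/def2-SVP in the gas phase, in electronic energy, between the separate, relaxed molecules of the two sides. It closes with a -69.0 kcal/mol reaction energy at ωB97X-D/6-311+G(d,p)//B3LYP-D3(BJ)/def2-SVP in the gas phase, in electronic energy, between the separate, relaxed molecules of the two sides.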